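Seeing `c1c(c([C@@H](c2ccc(Cl)c(c2)Cl)O)cc(Cl)c1)OCC(N[c:3]1c(C)cc(S(=O)(=O)N)[cH:2][cH:8]1)=O.[CH3:6]>>c1c(c(ccc1Cl)OCC(=O)N[C:3]1C(=CC(=[CH:2][C@@H:8]1[CH3:6])S(N)(=O)=O)C)[C@@H](c1cc(Cl)c(Cl)cc1)O`, the forecaster thought of a methyl radical attacking C8, a ring methine beside the amide-bearing C3. The change drawn is an attack of a small carbon radical on a carbon of a six-membered aromatic ring. The forecaster pictured C8 becoming tetrahedral in a cyclohexadienyl radical, with the unpaired electron spread over C3, C2 and the ring carbon para to C8. The substituents were expected to tune the barrier only slightly. The amide nitrogen on C3 should stabilise the adduct radical a little, since its lone pair would stand where spin density develops. The forecaster reasoned that twisting and the carbonyl group would weaken this donation. The sulfonamide group should make the ring somewhat electron-poor, and the forecaster judged the methyl radical weakly nucleophilic, so a slight polar assistance was expected at the saddle point. The forecaster thought the neighbouring amide group would hinder the small methyl radical only slightly. Long-range attraction between the radical and this large substrate should help a little as well. The forecaster expected these favourable influences to trim a real barrier slightly. The forecaster concluded that the transition state would be early, with C8 only slightly pyramidalised and the forming C8-C6 bond long.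

In the product as drawn, C8 bears C6 and a hydrogen, and C3 carries the unpaired electron. C8-C6 is the one bond drawn as forming. The source of both energies and geometries is a neural network potential named OrbMol v2. Barriers count from the separated molecules, as gas-phase electronic energy.

The calculation arrives at a barrier of 8.0 kcal/mol. The blind guess of 7.0 kcal/mol for the barrier proved 1.0 kcal/mol too low. Next comes a -17.0 kcal/mol reaction energy between the separate, relaxed molecules of the two sides. The path was followed from one starting conformer.

Within the ring, the optimised structures have C8-C3 of length 1.39 Å at the path's reactant end, C8-C3 measuring 1.42 Å at the saddle and C8-C3 measuring 1.51 Å at the end of the path. The neighbouring ring bond shows C2-C8 measuring 1.38 Å at the reactant end of the path, C2-C8 measuring 1.41 Å at the saddle point and C2-C8 measuring 1.49 Å in the path's last minimum. For the new bond, the computed geometries give a C8-C6 length of 1.54 Å at the end of the path and C8-C6 measuring 2.17 Å at the transition state. The guess of 2.27 Å for C8-C6 was 0.10 Å too long. The potential was fitted to ωB97M-V in def2-TZVPD. One shift fitted to DFT on similar steps raised the energy of the separated reactants by four tenths of a kcal/mol.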